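`Fc1ccccc1C(c1ccccc1F)[S@@H+:8][SiH2-:1]>>Fc1ccccc1C(c1ccccc1F)[S:8][SiH3:1]`

`Clc1cccc(C(c2cccc(Cl)c2)[S@H+:8][SiH2-:1])c1>>Clc1cccc(C(c2cccc(Cl)c2)[S:8][SiH3:1])c1`

Taken from left to right as drawn, each of the two reactions is a shift of a hydrogen from sulfur to silicon in the Lewis adduct of a silylene with a single thiol molecule, the second half of the insertion into the S-H bond, computed in the gas phase.

In the 2-fluorophenyl member and the 3-chlorophenyl member alike, the same three named atoms carry the change: S8, Si1 and H8. On the left-hand side of each reaction stands one molecule in which S8 is bonded to a carbon, to Si1 and to H8; S8 bears a positive formal charge, and Si1, which also holds two hydrogens of its own, bears a negative formal charge. On the right-hand side stands again one molecule, and neither S8 nor Si1 bears a formal charge. S8 there has two bonds, one to the carbon and one to Si1, and Si1 carries three hydrogens, the former H8 among them. The Si1-H8 bond is the new bond of the right-hand side, and the S8-H8 bond is gone from it. The changed group is the aryl group: the 2-fluorophenyl member carries two 2-fluorophenyl rings, the 3-chlorophenyl member two 3-chlorophenyl rings. On both sides of each reaction, the two rings sit on the carbon bonded to S8, one atom further off from S8 than that carbon. Fluorine stands on the ring carbon adjacent to the point of attachment, and chlorine stands one ring carbon beyond that position.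

The four reaction energies are electronic energies, computed for the gas phase; a difference of 1.0 kcal/mol or less is too close to call; above that, the lower reaction energy is the more negative or less positive one; both reaction energies are defined alike: the difference between the reactant and the product, each at its lowest located minimum, with the left-hand side subtracted; reactants and products keep the structures optimised at B3LYP-D3(BJ)/def2-SVP, at whichever level their energy is computed.

The 2-fluorophenyl member's reaction energy at B3LYP-D3(BJ)/def2-SVP amounts to -42.7 kcal/mol, the 3-chlorophenyl member's to -44.6 kcal/mol; the 3-chlorophenyl member's reaction energy is the lower of the two, by 1.9 kcal/mol.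

At B3LYP-D3(BJ)/def2-TZVP, -43.5 kcal/mol is computed as the reaction energy of the 2-fluorophenyl member, -44.4 kcal/mol as that of the 3-chlorophenyl member: a difference of 0.9 kcal/mol, too close to call.

The difference, the 3-chlorophenyl member's reaction energy less the 2-fluorophenyl member's, is what a formal exchange would cost or give: the 3-chlorophenyl member's reaction forwards together with the 2-fluorophenyl member's backwards.

The shifts from B3LYP-D3(BJ)/def2-SVP to B3LYP-D3(BJ)/def2-TZVP are -0.8 kcal/mol (the 2-fluorophenyl member) and +0.2 kcal/mol (the 3-chlorophenyl member); with its sign, the difference is -1.9 kcal/mol before and -0.9 kcal/mol after the change, 1.0 kcal/mol apart.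

For this class the count runs over 123 pairs, which draw on 117 reactions: the median sizes are 0.2 kcal/mol for the shift of a reaction energy and 0.2 kcal/mol for the change of a difference; in eight pairs out of ten the change stays at 0.5 kcal/mol or less; a lower member can be named at B3LYP-D3(BJ)/def2-SVP in 60 pairs: at B3LYP-D3(BJ)/def2-TZVP the same member is lower in 50, the other in none, and the call is too close in 10; this pair is one of the pairs counted for the class.

If a further pair from the class is to be judged, estimate the difference at B3LYP-D3(BJ)/def2-TZVP by the one at B3LYP-D3(BJ)/def2-SVP; eight times out of ten the two lie within 0.5 kcal/mol; in 50 of the 60 ranked pairs the lower member stays the same; here the difference is no steadier than a single reaction energy, whose median shift is 0.2 kcal/mol against 0.2 kcal/mol; the counts compare one setting with the other and give no verdict on either level.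

This pair's own difference changes by 1.0 kcal/mol between the two settings, outside the rule's 0.5 kcal/mol; at B3LYP-D3(BJ)/def2-SVP the lower reaction energy belongs to the 3-chlorophenyl member; at B3LYP-D3(BJ)/def2-TZVP the call is too close.

How often such an estimate holds was counted on some computed cases of the class; for further cases it may hold less often.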